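Look at this reaction with me: `C(=C\[CH:3]=[CH:2]\C(OCC)=O)(/CC[C@@H]1C(C)(C)O1)C.[CH:6]1C[CH:4]=[CH:7][CH:5]=1.N(C1CCCCC1)C(=S)Nc1cc(cc(C(F)(F)F)c1)C(F)(F)F>>[C@@H]1(OC1(C)C)CC/C(C)=C/[C@@H:3]1[C@@H:6]2C[C@@H:4]([CH:7]=[CH:5]2)[C@H:2]1C(=O)OCC.FC(F)(c1cc(C(F)(F)F)cc(c1)NC(NC1CCCCC1)=S)F`. The reaction is a Diels-Alder reaction of an unsaturated carbonyl compound with a thiourea beside it.

What was the forecaster's first thought? The forecaster thought that the cyclopentadiene would act as the four-carbon partner and the C2-C3 double bond of the substrate as the two-carbon partner. The forecaster saw the drawings, the changing bonds, the method and the questions, and no number. It reasoned that the aryl cyclohexyl thiourea should sit on the ester carbonyl and polarise that double bond.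

Now read the labels yourself: C3-C6 forms, and C2-C4 forms. Which of them should be shorter at the transition state? The forecaster judged C3 to be the electrophilic beta carbon, with the ester group on C2. It expected C3-C6 to run ahead of C2-C4. The forecaster argued that the alkenyl substituent on C3 should temper the gap, and that a neutral donor should activate far less than a full Lewis acid. It pictured a moderately asynchronous transition state.

And the barrier? The forecaster assumed that the partners would lie associated before reaction, and that the energy of that association should be unavailable to offset the barrier. It thought the locked shape of the ring should make the cyclopentadiene very reactive. The substrate should lose some extended conjugation and should react less readily than a simple acrylate. It expected the thiourea to recover part of that through its activation.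

Now for the calculation. Energies and structures were obtained with OrbMol v2, which is a neural network potential. The potential aims to copy ωB97M-V with def2-TZVPD. A small network taught on like steps at the potential's target DFT level corrected geometries and energies alike. Energies are gas-phase electronic energy, measured from the starting minimum; at the start of the path the molecules lie together as a single complex.

How high is the climb? The calculation arrives at an activation barrier of 20.1 kcal/mol. The blind guess of 15.0 kcal/mol for the barrier came out 5.1 kcal/mol too low. The step as a whole comes with an energy of reaction of -18.6 kcal/mol between the minima at either end, where the products lie together as one complex. The start is one located arrangement of the partners, in one conformer, which need not be the lowest.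

Turn next to the geometry, and take C3-C6. The optimised structure has a C3-C6 distance of 2.09 Å in the transition state. The guess of 2.12 Å for C3-C6 ended up 0.03 Å too long. Beside it you can set a C3-C6 distance of 1.56 Å at the end of the path.

The bond orders are Wiberg values, from GFN2-xTB. What are the bond orders of the two new bonds? You find a bond order of 0.38 for C3-C6 at the saddle point, together with a bond order of 0.27 for C2-C4. The old double bond of the substrate comes in with a bond order of 1.38 for C2-C3.

What of C2-C4? Here you meet a C2-C4 distance of 1.56 Å at the path's product end. Against that stands a C2-C4 distance of 2.28 Å at the transition state. The guess of 2.40 Å for C2-C4 proved 0.12 Å too long. A hydrogen bond that is not drawn joins a hydrogen on nitrogen of the aryl cyclohexyl thiourea to a carbonyl oxygen at all three points. Not drawn is a hydrogen bond at all three points, from another hydrogen on nitrogen of the aryl cyclohexyl thiourea to a carbonyl oxygen. The carbonyl group on the alkene lies under the diene (endo), and the other approach is not told here.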